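All the forecaster had was the drawing and the list of bonds that change. It saw no energy, no length and no charge from the calculation, and nothing in the drawing gives the height of the climb or the place of the saddle point along the path. The drawing is this: `CC(C)/[CH:2]=[S+:4]/[O-:7].Brc1ccc([C:8]#[CH:9])cc1>>CC(C)[C@@H:2]1[S:4][O:7][CH:9]=[C:8]1c1ccc(Br)cc1`. As drawn, from left to right, this step is a 1,3-dipolar cycloaddition of a sulfine (a thiocarbonyl oxide) to an alkyne. Partner A is `CC(C)/[CH:2]=[S+:4]/[O-:7]`, which bears C2, S4 and O7, and partner B is `[CH:9]#[C:8]c1ccc(Br)cc1`, which bears C8 and C9.

Reading the drawing as a bench chemist would, C2 carries the isopropyl group and is double-bonded to S4. S4 carries the formal positive charge, and O7, joined to S4, carries the formal negative charge. C8 bears the bromophenyl ring, and C9 is the end of the alkyne that keeps its hydrogen. Two bonds form, C2-C8 and O7-C9, so a ring of five atoms closes, running through C2, S4, O7, C9 and C8. C2-S4 drops to a single bond, and C8-C9 drops from a triple to a double bond.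

The forecaster judged the alkyne to be unactivated apart from its aryl ring. It also judged the oxygen end of the sulfine to be only weakly nucleophilic. The forecaster thought that both points would push the barrier up. The forecaster reasoned that the sulfine carbon was the larger and softer end of the dipole. The forecaster expected C2-C8 to be the shorter of the two forming bonds at the transition state. The forecaster judged the transition state early because it expected the reaction to release energy and both new bonds to stay long there.

Now to the calculated structure, beginning with the saddle point itself. It carries a single imaginary frequency of 456i cm-1. The path has a single stage. On the bond from C2 to the alkyne, the optimised structure has C2-C8 at 2.39 Å at the transition state. The forecast of 2.20 Å for C2-C8 is 0.19 Å shorter than the calculated value. At the oxygen end, the calculation places O7-C9 at 1.95 Å. The forecast of 2.50 Å for O7-C9 is 0.55 Å longer than the calculated value. The forecast that C2-C8 would be the shorter of the two forming bonds does not hold. For scale, the finished ring has C2-C8 at 1.52 Å at the product end of the path and O7-C9 at 1.35 Å. The motion across the saddle point involves both new bonds: C2-C8 makes up 39% of the stretching of the two forming bonds in the imaginary mode, and O7-C9 makes up 61% of the stretching of the two forming bonds in the imaginary mode.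

A word on the measures used next: the charges are IAO charges and the bond orders are of Wiberg's kind, in the IAO basis, at B3LYP-D3(BJ)/def2-SVP. On the carbon of partner A, the path opens with a charge of -0.37 e on C2 at the reactant end of the path and then shows a charge of -0.26 e on C2 at the transition state. The oxygen has a charge of -0.79 e on O7 at the reactant end of the path and then a charge of -0.66 e on O7 at the transition state. Between the two molecules, partner A has given up 0.03 e of charge at the transition state, and partner B has taken up 0.03 e of charge at the transition state.

Turning to the bonds themselves, the two new ones show a C2-C8 bond order of 0.27 at the transition state and an O7-C9 bond order of 0.40. The bonds already present in the partners show a C2-S4 bond order of 1.38, a C8-C9 bond order of 2.40 and an S4-O7 bond order of 1.10. Put as progress, C2-C8 has made 27% of its change in bond order, and O7-C9 has made 36% of its change in bond order. On average the two forming bonds stand at 31% of their change in bond order. The blind forecast that the transition state would be early holds: this is an early transition state.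

That leaves the energies. Barriers are counted from the complex of the two partners; unless something else is named they are given in free energy (harmonic, 1 M), in the gas phase, at ωB97M-V/def2-TZVP//B3LYP-D3(BJ)/def2-SVP. Partner A has the HOMO of partner A at -6.7 eV at B3LYP-D3(BJ)/def2-SVP and the LUMO of partner A at -1.9 eV at B3LYP-D3(BJ)/def2-SVP. Partner B has the HOMO of partner B at -6.5 eV at B3LYP-D3(BJ)/def2-SVP and the LUMO of partner B at -1.4 eV at B3LYP-D3(BJ)/def2-SVP. Across the pair, the gap from the HOMO of partner B to the LUMO of partner A at B3LYP-D3(BJ)/def2-SVP, 4.6 eV, is smaller than the gap from the HOMO of partner A to the LUMO of partner B at B3LYP-D3(BJ)/def2-SVP, 5.3 eV. Both molecules must change shape to reach the saddle point, and the electronic distortion energy of partner A at B3LYP-D3(BJ)/def2-SVP in the gas phase, 11.7 kcal/mol, is larger than that of partner B, 9.8 kcal/mol. Against that cost stands an electronic interaction energy of -11.8 kcal/mol between the two distorted partners at the transition state at B3LYP-D3(BJ)/def2-SVP in the gas phase. Over the whole step the calculation has a -40.0 kcal/mol reaction energy in free energy (harmonic, 1 M) between the minima at the two ends of the path at ωB97M-V/def2-TZVP//B3LYP-D3(BJ)/def2-SVP in the gas phase. One figure for the climb is a barrier in electronic energy above the separated molecules at B3LYP-D3(BJ)/def2-SVP in the gas phase that comes to 9.6 kcal/mol. The figure to judge the step by is a barrier in free energy (harmonic, 1 M) above the complex of the two partners at ωB97M-V/def2-TZVP//B3LYP-D3(BJ)/def2-SVP in the gas phase that comes to 29.0 kcal/mol. The blind forecast of 27.0 kcal/mol for the barrier in free energy (harmonic, 1 M) above the complex of the two partners at ωB97M-V/def2-TZVP//B3LYP-D3(BJ)/def2-SVP in the gas phase lies 2.0 kcal/mol under the calculated value and counts as a hit.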